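`C=C/C=C/[c:6]1o[cH:1][cH:5][cH:2]1.O=C[C:8](Cl)=[CH2:4]`

Notes to self, on one ring: six reacting atoms, C6, C2, C5, C1, C8 and C4, make up the ring at the saddle point of `C=C/C=C/[c:6]1o[cH:1][cH:5][cH:2]1.O=C[C:8](Cl)=[CH2:4]>>C=C/C=C/[C@@:6]12O[C@@H:1]([CH:5]=[CH:2]1)[C@@:8](Cl)(C=O)[CH2:4]2`.

The step drawn here, read from left to right, is a Diels-Alder reaction.

Reading the drawing: the five-membered ring holds oxygen, and C6 carries the open chain with its two double bonds. On the other molecule, C8 carries chlorine and the formyl group, and C4 is the methylene end. Two bonds form, C6-C4 and C1-C8. C4-C8 drops to a single bond, C6-C2 and C5-C1 drop to single bonds, and C2-C5 rises to a double bond. The ring oxygen stays bonded to C6 and C1 and ends up as a bridge between them. Shape of this saddle point: endo, with the formyl group s-cis to the reacting C4-C8 double bond.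

The saddle point and the minima on both sides were optimised at B3LYP-D3(BJ)/def2-SVP; every other level here is a single point on those geometries. Two things stay open. Which way does each other level shift the barrier, and by how much? And what height does each level give?

For the energies: unless the sentence names something else, read every energy as electronic energy at B3LYP-D3(BJ)/def2-SVP in the gas phase and every barrier as measured from the separated molecules.

Take the levels one name after another. Start with the pair sharing a basis set: set against B3LYP-D3(BJ)/def2-SVP, B3LYP/6-31G(d)//B3LYP-D3(BJ)/def2-SVP raises the barrier, counted from the separated molecules, by 8.9 kcal/mol; both barriers are in electronic energy in the gas phase. Same basis set, next level: set against B3LYP-D3(BJ)/def2-SVP, B3LYP-D3(BJ)/6-31G(d)//B3LYP-D3(BJ)/def2-SVP lowers the barrier, counted from the separated molecules, by 1.1 kcal/mol; both barriers are in electronic energy in the gas phase. On to the three levels that share a second basis set: set against B3LYP-D3(BJ)/def2-SVP, PBE0-D3(BJ)/def2-TZVP//B3LYP-D3(BJ)/def2-SVP lowers the barrier, counted from the separated molecules, by 1.6 kcal/mol; both barriers are in electronic energy in the gas phase. Within that trio, set against B3LYP-D3(BJ)/def2-SVP, ωB97M-V/def2-TZVP//B3LYP-D3(BJ)/def2-SVP raises the barrier, counted from the separated molecules, by 1.5 kcal/mol; both barriers are in electronic energy in the gas phase. And for the remaining one, set against B3LYP-D3(BJ)/def2-SVP, ωB97X-D/def2-TZVP//B3LYP-D3(BJ)/def2-SVP raises the barrier, counted from the separated molecules, by 4.4 kcal/mol; both barriers are in electronic energy in the gas phase.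

What are the heights themselves, in that same order of levels and with the geometry's own level at the front? The barrier in electronic energy above the separated molecules in the gas phase, always with the saddle point and the minima on both sides as optimised at B3LYP-D3(BJ)/def2-SVP, comes to 17.2 kcal/mol at B3LYP-D3(BJ)/def2-SVP, 26.1 kcal/mol at B3LYP/6-31G(d), 16.1 kcal/mol at B3LYP-D3(BJ)/6-31G(d), 15.6 kcal/mol at PBE0-D3(BJ)/def2-TZVP, 18.7 kcal/mol at ωB97M-V/def2-TZVP and 21.6 kcal/mol at ωB97X-D/def2-TZVP.

Now the other end of the path: how does the product stand against the two starting molecules? The geometry's own level has a reaction energy of -1.3 kcal/mol at B3LYP-D3(BJ)/def2-SVP in the gas phase, in electronic energy, between the separate, relaxed molecules of the two sides. Next in the order comes a reaction energy of 6.4 kcal/mol at B3LYP/6-31G(d)//B3LYP-D3(BJ)/def2-SVP in the gas phase, in electronic energy, between the separate, relaxed molecules of the two sides. Its neighbour in the same basis set has a reaction energy of -3.1 kcal/mol at B3LYP-D3(BJ)/6-31G(d)//B3LYP-D3(BJ)/def2-SVP in the gas phase, in electronic energy, between the separate, relaxed molecules of the two sides. The trio then opens with a reaction energy of -7.1 kcal/mol at PBE0-D3(BJ)/def2-TZVP//B3LYP-D3(BJ)/def2-SVP in the gas phase, in electronic energy, between the separate, relaxed molecules of the two sides. After that stands a reaction energy of -9.2 kcal/mol at ωB97M-V/def2-TZVP//B3LYP-D3(BJ)/def2-SVP in the gas phase, in electronic energy, between the separate, relaxed molecules of the two sides. The list closes with a reaction energy of -4.4 kcal/mol at ωB97X-D/def2-TZVP//B3LYP-D3(BJ)/def2-SVP in the gas phase, in electronic energy, between the separate, relaxed molecules of the two sides.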